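`[CH2:7]=[S+:9][O-:5].O=C(C1CC1)[CH:4]=[CH2:8]`

Let us begin with the ring of five atoms in which the bonds change, and walk round it on the board: C7, S9, O5, C4, C8, and back to C7. Here is the step as drawn: `[CH2:7]=[S+:9][O-:5].O=C(C1CC1)[CH:4]=[CH2:8]>>O=C(C1CC1)[C@@H:4]1[O:5][S:9][CH2:7][CH2:8]1`. The step drawn here, read from left to right, is a 1,3-dipolar cycloaddition of a sulfine (a thiocarbonyl oxide) to an alkene.

Now we read the two partners, one at a time. In `[CH2:7]=[S+:9][O-:5]` the carbon C7 is a methylene end, double-bonded to S9. S9 carries the formal positive charge and is singly bonded to O5, which carries the formal negative charge. In `[CH2:8]=[CH:4]C(=O)C1CC1` the double bond runs between C4 and C8. C8 is the methylene end, and C4 bears the carbonyl group, whose carbon also holds a cyclopropyl ring.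

On the right of the arrow we find one molecule with a ring of five atoms, closed by two new bonds. C7-C8 forms, joining the two methylene carbons, and O5-C4 forms, joining the oxygen of the sulfine to the carbon that bears the carbonyl group. C7-S9 drops to a single bond, and C8-C4 drops to a single bond. S9 stays in the ring, bonded to both O5 and C7. The transition state that we follow is exo, and in it the carbonyl group on C4 lies s-cis to the C4-C8 double bond.

Two things stay open at the board: the place and height of the saddle point, and the order in which C7-C8 and O5-C4 change. Energies are given in electronic energy at B3LYP-D3(BJ)/def2-SVP in the gas phase, unless something else is named, and a barrier is counted from the complex of the two partners. Charges are IAO charges and bond orders are Wiberg bond orders in the IAO basis.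

Now we follow the path, with our eyes on C7-C8 and O5-C4. 24% into the stretch of the path in which the bonds change, the electronic energy at B3LYP-D3(BJ)/def2-SVP in the gas phase stands at 11.0 kcal/mol above the complex of the two partners; C7-C8 is 2.28 Å long (bond order 0.25), O5-C4 is 2.51 Å long (0.13).

Where does the transition state lie? The transition state comes at 36% of the stretch of the path in which the bonds change. Judged by how far the bond changes have come, the transition state is early.

How high is this saddle point? The calculation gives a 12.9 kcal/mol barrier in electronic energy above the complex of the two partners at B3LYP-D3(BJ)/def2-SVP in the gas phase. Right beside it stands a 21.1 kcal/mol barrier in electronic energy above the complex of the two partners at ωB97M-V/def2-TZVP//B3LYP-D3(BJ)/def2-SVP in the gas phase.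

Do C7-C8 and O5-C4 change together, or one after the other? Along the path C7-C8 changes before O5-C4. C7-C8 is half changed at 38% of the stretch of the path in which the bonds change, and O5-C4 is half changed at 63% of that stretch. The path runs in one stage.

Once more we look at C7-C8 and O5-C4. 97% into the stretch of the path in which the bonds change, the electronic energy at B3LYP-D3(BJ)/def2-SVP in the gas phase stands at 23.8 kcal/mol below the complex of the two partners; C7-C8 is 1.54 Å long (bond order 1.00), O5-C4 is 1.64 Å long (0.85). At 97% of that stretch the path is not yet at its end: the energy there lies 13.0 kcal/mol above the minimum at the product end of the path. Over the whole step we have a reaction energy of -36.8 kcal/mol in electronic energy between the minima at the two ends of the path at B3LYP-D3(BJ)/def2-SVP in the gas phase. A basis as small as def2-SVP describes oxidised sulfur poorly. With the geometries unchanged, a better level, ωB97M-V/def2-TZVP, gives this step a reaction energy of -30.8 kcal/mol.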